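The forecaster saw two drawn molecules, the product, the list of bonds that change, and the method to be used. It saw no energy, no length and no bond order. Everything it said had to come from the drawings.

What do the drawings show? Partner A is `[CH:4]#[N+:6][NH-:1]`, which bears N1, C4 and N6, and partner B is `CC(C)(C)/[CH:5]=[CH:3]/[N+](=O)[O-]`, which bears C3 and C5. The whole step is `[CH:4]#[N+:6][NH-:1].CC(C)(C)/[CH:5]=[CH:3]/[N+](=O)[O-]>>CC(C)(C)[C@H:5]1[CH:4]=[N:6][NH:1][C@@H:3]1[N+](=O)[O-]`. In partner A three atoms stand in a chain, with C4 at one end, N6 in the middle bearing a formal positive charge, and N1 at the other end bearing a formal negative charge. In partner B the double bond joins C5, which carries the tert-butyl group, and C3, which carries the nitro group. The product `CC(C)(C)[C@H:5]1[CH:4]=[N:6][NH:1][C@@H:3]1[N+](=O)[O-]` is a ring of five atoms. To get there, C4-C5 forms and N1-C3 forms. The triple bond C4-N6 drops to a double bond, and C5-C3 drops to a single bond.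

Which contact would count for most? The forecaster reasoned that the nitro group would pull electrons from the double bond and make C5 the electrophilic carbon. It thought that C4 would be the most nucleophilic end of the chain. From this it expected the carbon-carbon contact to be the closer one at the saddle point, and the nitrogen-carbon contact should then still be long.

What would the tert-butyl group do? The forecaster argued that this group stands where C4 must approach, so it expected the carbon-carbon distance to be kept somewhat longer than with a bare end. It also expected the group to add something to the barrier.

How high would the climb be, and where on the path would its top lie? The forecaster judged the hydrogen-bearing chain to be a very reactive species with a high-lying occupied orbital. It reasoned that the gap to the empty orbital of the nitroalkene would be small, so the barrier should be low. It expected a saddle point that comes early, with both molecules still largely intact.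

Now to the optimised saddle point, where the reacting atoms form a ring of five. The mode that carries the system across it appears as a single imaginary frequency of 355i cm-1. The carbon-carbon contact comes out as a C4-C5 distance of 2.24 Å at the transition state. The forecast of 2.25 Å for C4-C5 was 0.01 Å too long, which counts as a hit.

The second contact joins the nitrogen end of partner A to the nitro-bearing carbon. For it the structure has an N1-C3 distance of 2.46 Å. On this length, the forecast of 2.55 Å for N1-C3 was 0.09 Å too long, which counts as a hit.

How do the frontier orbitals of the two molecules stand to each other? In the calculation, the gap from the HOMO of partner B to the LUMO of partner A at B3LYP-D3(BJ)/def2-SVP, 7.2 eV, is larger than the gap from the HOMO of partner A to the LUMO of partner B at B3LYP-D3(BJ)/def2-SVP, 4.2 eV. One note on terms comes in here: the charges are IAO charges and the bond orders are of Wiberg's kind, in the IAO basis, at B3LYP-D3(BJ)/def2-SVP. At the saddle point partner A has given up 0.13 e of charge at the transition state.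

What does it cost to bring both molecules into the shape they have there? A convention is needed here: energies are given in electronic energy at ωB97M-V/def2-TZVP//B3LYP-D3(BJ)/def2-SVP in the gas phase, unless something else is named, and a barrier is counted from the complex of the two partners. Bending the chain takes an electronic distortion energy of partner A of 10.1 kcal/mol at B3LYP-D3(BJ)/def2-SVP in the gas phase. For the alkene the calculation finds an electronic distortion energy of partner B of 7.2 kcal/mol at B3LYP-D3(BJ)/def2-SVP in the gas phase. Set against these is an electronic interaction energy of -16.4 kcal/mol between the two distorted partners at the transition state at B3LYP-D3(BJ)/def2-SVP in the gas phase.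

How high is the barrier itself? Counted from the free molecules at the level of the geometry, it is a 1.0 kcal/mol barrier in electronic energy above the separated molecules at B3LYP-D3(BJ)/def2-SVP in the gas phase. From the complex, the climb comes out as an 11.0 kcal/mol barrier in electronic energy above the complex of the two partners at ωB97M-V/def2-TZVP//B3LYP-D3(BJ)/def2-SVP in the gas phase. As to this height, the blind forecast of 9.0 kcal/mol for the barrier in electronic energy above the complex of the two partners at ωB97M-V/def2-TZVP//B3LYP-D3(BJ)/def2-SVP in the gas phase was 2.0 kcal/mol too low, which counts as a hit. Beyond the saddle point the ring closes with a -65.0 kcal/mol reaction energy in electronic energy between the minima at the two ends of the path at ωB97M-V/def2-TZVP//B3LYP-D3(BJ)/def2-SVP in the gas phase.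

How far have the bonds come at the top? For the carbon-carbon bond, C4-C5 has covered 31% of the way to its product bond order at the transition state, and for its partner, N1-C3 has covered 18% of the way to its product bond order. Over both, the two forming bonds have made 25% of their change in bond order on average. The old multiple bonds show a C4-N6 bond order of 2.13 and a C5-C3 bond order of 1.56. Regarding the place of the saddle point on the path, the blind forecast that the transition state would be early holds: the saddle point is early.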